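The forecaster could see the two drawn structures, the list of bonds that change, and the method to be used. It could see no energy, no distance and no geometry from the calculation. The starting material is `c1cc([C@@H:1]([C:9]#[CH:5])[O:8][CH:4]=[CH2:3])co1`, and it goes to `c1cc([CH:1]=[C:9]=[CH:5][CH2:3][CH:4]=[O:8])co1`. C1 carries three things: a furan ring, the alkyne through C9, and the ether oxygen O8. O8 in turn carries the vinyl group made of C4 and C3. On the way to the product O8-C1 breaks and C3-C5 forms. The reacting atoms form a ring of six atoms at the transition state.

From the structures the forecaster reasoned that the two bond changes would happen within one pass through that ring. It expected the breaking of the carbon-oxygen bond to put some positive character on C1 and some negative character on O8. The forecaster thought the furan ring on C1 would feed electrons toward that carbon, so that bond breaking should be eased. Against this, the forecaster argued that the stiff alkyne would make the ring geometry harder to reach, and that building the allene would cost some energy. Weighing the two, it expected a barrier not dramatically different from that of the simple parent ether. For the geometry, the forecaster pictured an open arrangement, in which the breaking bond would be clearly stretched and the forming bond would still be long. With breaking partly done and making partly begun, the forecaster judged that the transition state would be central.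

Now to the optimised saddle point, starting with the new carbon-carbon contact. The structure has C3-C5 at 2.43 Å at the transition state, and the forecast of 2.25 Å for C3-C5 came out 0.18 Å too short. The ether bond starts from O8-C1 at 1.43 Å at the reactant end of the path. The saddle point shows O8-C1 at 1.90 Å at the transition state. The forecast of 1.98 Å for O8-C1 came out 0.08 Å too long, which counts as a hit.

The height of the climb is the next question, and it needs a convention: energies are given in electronic energy at ωB97M-V/def2-TZVP//B3LYP-D3(BJ)/def2-SVP in the gas phase, unless something else is named, and a barrier is counted from the reactant at its lowest located minimum. Several methods were tried on the same geometries: with the saddle point and the minima on both sides kept as optimised at B3LYP-D3(BJ)/def2-SVP, the barrier in electronic energy above the reactant at its lowest located minimum in the gas phase comes to 23.1 kcal/mol at B3LYP-D3(BJ)/def2-SVP, 20.9 kcal/mol at B3LYP-D3(BJ)/6-31G(d), 21.4 kcal/mol at B3LYP-D3(BJ)/def2-TZVP, 28.6 kcal/mol at ωB97X-D/6-311+G(d,p) and 29.5 kcal/mol at ωB97M-V/def2-TZVP. The blind forecast of 28.0 kcal/mol for the barrier in electronic energy above the reactant at its lowest located minimum at ωB97M-V/def2-TZVP//B3LYP-D3(BJ)/def2-SVP in the gas phase came out 1.5 kcal/mol too low, which counts as a hit.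

What remains is where the saddle point sits along the way. To be clear on terms, by bond order is meant the Wiberg bond order in the IAO basis, by charge the IAO charge, at B3LYP-D3(BJ)/def2-SVP. For the breaking bond, O8-C1 has made 53% of its change in bond order at the transition state, and for the forming one, C3-C5 has made 23% of its change in bond order. The calculation also finds that on average the two forming and breaking bonds stand at 38% of their change in bond order. On the position, the blind forecast that the transition state would be central does not hold: the transition state is early.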